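In `Fc1ccccc1[C:3]#[N+:8][S-:7].C[C:2]#[C:4]CO>>C[c:2]1[s:7][n:8][c:3](-c2ccccc2F)[c:4]1CO`, the bonds that have to be made are C3-C4 and S7-C2. No atom leaves a partner, and no bond has to be broken outright. The step drawn here, read from left to right, is a 1,3-dipolar cycloaddition of a nitrile sulfide to an alkyne.

The left side holds two molecules. One, `Fc1ccccc1[C:3]#[N+:8][S-:7]`, is a chain of three atoms, C3, N8 and S7, in which C3 is joined to N8 by a triple bond. N8 carries a formal positive charge, and the terminal S7 carries a formal negative charge. C3 bears a benzene ring, and the ring carbon next to the point of attachment carries a fluorine atom. The other molecule, `C[C:2]#[C:4]CO`, is an alcohol with an internal triple bond, C4-C2. C2 bears a methyl group and C4 a hydroxymethyl group, and neither carbon carries a hydrogen.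

The right side holds a single molecule, `C[c:2]1[s:7][n:8][c:3](-c2ccccc2F)[c:4]1CO`, an isothiazole: a five-membered ring with sulfur and nitrogen as neighbours. Its ring runs from S7 to N8, C3, C4 and C2, and C2 is bonded back to S7. The new bond C3-C4 links the fluorophenyl-bearing carbon to the hydroxymethyl-bearing carbon, and the new bond S7-C2 places sulfur on the methyl-bearing carbon. C3-N8 and C4-C2, drawn triple on the left, are ring bonds on the right, and the product is drawn with no formal charges on N8 and S7.

Only the level of the energy changes: the geometries are those of B3LYP-D3(BJ)/def2-SVP; the energies are electronic, in the gas phase; by reaction energy is meant the difference between the separate, relaxed molecules of the two sides. This step's reaction energy reads -79.8 kcal/mol at M06-2X/def2-TZVP and -87.2 kcal/mol at ωB97M-V/def2-TZVP, a shift of -7.4 kcal/mol. Within the class, over 396 counted steps, the shift has a median of -6.8 kcal/mol, eight of ten from -7.8 kcal/mol to -5.9 kcal/mol; this step, one of those counted, lies inside that span. On a further step of the class, the class's rule gives its reaction energy at ωB97M-V/def2-TZVP as the one at M06-2X/def2-TZVP less 6.8 kcal/mol; the margin is 1.0 kcal/mol (how far the span above reaches from its median); the margin tells how well the one level can stand in for the other in this class, not how accurate either is. For this step the rule yields -79.8 kcal/mol less 6.8 kcal/mol, that is -86.6 kcal/mol, where ωB97M-V/def2-TZVP gives -87.2 kcal/mol; 0.6 kcal/mol apart, inside the margin.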